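Student: Given `C[B:6](C)[C@H:9]1[CH:7]=[CH:5][CH:1]=[C:2]1c1c(F)c(F)c(F)c(F)c1F>>C[B:6](C)[C@@H:7]1[CH:9]=[C:2](c2c(F)c(F)c(F)c(F)c2F)[CH:1]=[CH:5]1`, how high is the barrier, how long are the boron-carbon bonds on the way, and what does the transition state look like?

Tutor: The forecaster reasoned that the empty p orbital on B6 should overlap with the ring pi system throughout the move. Let me name the step before we follow that thought. As drawn, from left to right, this step is a [1,5]-sigmatropic shift of a boryl group around a cyclopentadiene ring.

Now read the drawing slowly. B6 carries two methyl groups and stands on C9, a member of a ring of five carbons. C9 is bonded to C7 and to C2, and C2 bears the pentafluorophenyl group. On the right of the arrow, B6 stands on C7. So B6-C7 forms and B6-C9 breaks. The ring bonds answer to this: C9-C2 rises to a double bond, C5-C1 rises to a double bond, C7-C5 drops to a single bond and C1-C2 drops to a single bond.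

Back to the forecaster, who had only such a drawing to work from. The forecaster pictured a bridged transition state with B6 partly bonded to both C7 and C9. The forecaster reasoned that the overlap should make the shift fast. The pentafluorophenyl group would stay conjugated with a ring double bond on both sides of the arrow, and it should neither strongly help nor strongly hurt either side. Its pull on electrons might raise the barrier a touch, while the two methyl groups should keep boron electrophilic and the migration easy. The forecaster guessed a value for the barrier on that reasoning. The forecaster assumed that reactant and product would be close in energy, since both would be boryl cyclopentadienes with the aryl group conjugated. That should put the transition state near the midpoint of the path, with the two boron-carbon bonds of nearly equal length. The forecaster expected each of them to be stretched well beyond a normal boron-carbon single bond.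

Now to the calculation, one quantity at a time, beginning with the bond that boron leaves. The optimised structures give a B6-C9 distance of 1.61 Å at the reactant end of the path and then a B6-C9 distance of 1.83 Å at the transition state. The forecast of 2.02 Å for B6-C9 is 0.19 Å longer than the calculated value.

Next comes the bond that boron reaches. The calculation shows a B6-C7 distance of 1.62 Å at the product end of the path beside a B6-C7 distance of 1.77 Å at the transition state. The forecast of 2.05 Å for B6-C7 is 0.28 Å longer than the calculated value.

Lengths alone leave the electrons out of the story, so we turn to bond orders and charges. The bond orders are of Wiberg's kind, in the IAO basis and the charges are IAO charges, at B3LYP-D3(BJ)/def2-SVP. The two boron contacts stand with B6-C7 with a bond order of 0.56 at the transition state and B6-C9 with a bond order of 0.47. Around the ring, the calculation has C9-C2 with a bond order of 1.29 and C1-C2 with a bond order of 1.34. The other pair of ring bonds shows C5-C1 with a bond order of 1.51 and C7-C5 with a bond order of 1.24. B6-C7 stands at 62% of its change in bond order, and B6-C9 stands at 55% of its change in bond order. On average the two forming and breaking bonds stand at 59% of their change in bond order. On the place of the saddle along the path, the blind forecast that the transition state would be central holds: the transition state is central.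

Then the charges on the three atoms at the centre of the shift, each atom taken on its own. The boron atom has a charge of 0.35 e on B6 at the reactant end of the path and a charge of 0.29 e on B6 at the transition state. The carbon it leaves shows a charge of -0.23 e on C9 at the reactant end of the path and a charge of -0.18 e on C9 at the transition state. The carbon it reaches shows a charge of -0.13 e on C7 at the reactant end of the path and a charge of -0.19 e on C7 at the transition state.

That leaves the energies, which we have kept for the end. Barriers are counted from the minimum at the reactant end of the path; unless something else is named they are given in electronic energy, in the gas phase, at ωB97M-V/def2-TZVP//B3LYP-D3(BJ)/def2-SVP. The step carries a reaction energy in electronic energy between the minima at the two ends of the path at ωB97M-V/def2-TZVP//B3LYP-D3(BJ)/def2-SVP in the gas phase that comes to 2.7 kcal/mol. Two checks on the surroundings come next. Going from the gas phase to the SMD (solvation model based on density) continuum model of toluene at B3LYP-D3(BJ)/def2-SVP, in electronic energy, moves the barrier, counted from the reactant at its lowest located minimum, by 0.2 kcal/mol, which counts as about the same. Going from the gas phase to the SMD (solvation model based on density) continuum model of acetonitrile at B3LYP-D3(BJ)/def2-SVP, in electronic energy, moves the barrier, counted from the reactant at its lowest located minimum, by 0.3 kcal/mol, which counts as about the same. One more check concerns the method. Keeping the structures of the saddle point and of the minima on both sides as B3LYP-D3(BJ)/def2-SVP gave them, the barrier in electronic energy above the minimum at the reactant end of the path in the gas phase is 6.4 kcal/mol at B3LYP-D3(BJ)/def2-SVP, 6.0 kcal/mol at B3LYP/6-31G(d), 6.8 kcal/mol at B3LYP-D3(BJ)/def2-TZVP, 4.5 kcal/mol at M06-2X/def2-TZVP and 5.0 kcal/mol at ωB97M-V/def2-TZVP. The blind forecast of 9.0 kcal/mol for the barrier in electronic energy above the minimum at the reactant end of the path at ωB97M-V/def2-TZVP//B3LYP-D3(BJ)/def2-SVP in the gas phase lies 4.0 kcal/mol over the calculated value.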